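Read as drawn, `[CH:4]#[N+:8][CH2-:5].CS/[CH:3]=[CH:9]/C>>CS[C@H:3]1[CH:4]=[N:8][CH2:5][C@@H:9]1C` places a methylthio group on C3 and a methyl group on C9, the two doubly bonded carbons of the alkene `C/C=C/SC`, and each of these carbons also bears one hydrogen. The two substituents stand trans across that double bond in the drawing. In the ylide `[CH:4]#[N+:8][CH2-:5]` the reacting atoms are the two carbons flanking the nitrogen. C4 bears one hydrogen and is triple-bonded to N8, which carries the formal positive charge, while C5 bears two hydrogens and the formal negative charge. Both ends of the ylide carry hydrogen alone. The step drawn here, read from left to right, is a 1,3-dipolar cycloaddition of a nitrile ylide to an alkene.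

Two bonds form, and each joins a carbon of the ylide to a carbon of the alkene. C4-C3 forms between the one-hydrogen terminus of the ylide and the sulfur-bearing alkene carbon. C5-C9 forms between the methylene end of the ylide and the methyl-bearing alkene carbon. C3-C9 drops to a single bond. What is new in the product `CS[C@H:3]1[CH:4]=[N:8][CH2:5][C@@H:9]1C` is a five-membered ring of C3, C4, N8, C5 and C9, with nitrogen as its one heteroatom. C3 now bears the methylthio group and one hydrogen, and C9 the methyl group and one hydrogen, each a stereocentre with the configuration drawn. N8 is neutral and doubly bonded to C4, which keeps its hydrogen, and C5 is a ring methylene.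

Both barriers are electronic energies in the gas phase, counted from the separated molecules, on geometries from B3LYP-D3(BJ)/def2-SVP. This step's barrier reads 8.7 kcal/mol at B3LYP-D3(BJ)/def2-SVP and 11.4 kcal/mol at ωB97M-V/def2-TZVP, a move by +2.7 kcal/mol. The class's own record, 104 steps computed alike: a median move of +2.7 kcal/mol, eight of ten from +2.2 kcal/mol to +3.2 kcal/mol: this step lies inside that span. The barrier at B3LYP-D3(BJ)/def2-SVP with the class's median added came within 0.5 kcal/mol of the barrier at ωB97M-V/def2-TZVP in eight of ten or more of these steps: allow for as much on a next step of the class. For this step too the sum came within the allowance: 11.4 kcal/mol, 0.0 kcal/mol from its barrier at ωB97M-V/def2-TZVP; taken as it is, the barrier at B3LYP-D3(BJ)/def2-SVP misses that at ωB97M-V/def2-TZVP by 2.7 kcal/mol; this step is one of the 104 steps counted.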